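In `CC(=O)[C:4]#[N+:9][N-:5]C.Cl[C:3]#[CH:6]>>CC(=O)[c:4]1[n:9][n:5](C)[c:3](Cl)[cH:6]1`, the bonds to be made are C4-C6 and N5-C3, and none is to be broken.

The step drawn here, read from left to right, is a 1,3-dipolar cycloaddition of a nitrile imine to an alkyne.

What sits along the nitrile imine? In `C[N-:5][N+:9]#[C:4]C(C)=O` the chain runs C4, N9, N5. C4 bears an acetyl group and is triple-bonded to N9, which has a formal positive charge. N5 has a formal negative charge and bears a methyl group.

What does the alkyne carry? `[CH:6]#[C:3]Cl` has the triple bond C6-C3, with chlorine on C3 and hydrogen on C6.

Which end meets which? The acetyl-bearing C4 bonds to the hydrogen-bearing C6, and the methyl-bearing N5 bonds to the chlorine-bearing C3.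

What is new in `CC(=O)[c:4]1[cH:6][c:3](Cl)[n:5](C)[n:9]1`? It has a five-membered ring with two adjacent nitrogens, N9 and N5, and neither nitrogen has a formal charge any more. C4-N9 and C6-C3, triple as drawn on the left, are double bonds in one Kekulé drawing of that ring.

On geometries from B3LYP-D3(BJ)/def2-SVP throughout: electronic energies in the gas phase, with barriers from the separated molecules. The barrier of this step: 8.7 kcal/mol at M06-2X/def2-TZVP; 8.1 kcal/mol at ωB97M-V/def2-TZVP; the move, -0.6 kcal/mol. Among the 112 steps of its class computed alike the median move is -1.5 kcal/mol; between -2.1 kcal/mol and -1.1 kcal/mol lie eight of ten: this step lies over the upper end of that span. For a next step of this class computed alike, add the class's median to its barrier at M06-2X/def2-TZVP and allow 0.6 kcal/mol either way for the barrier at ωB97M-V/def2-TZVP: of the steps counted, eight of ten or more bear that out. With nothing added this step's barriers at M06-2X/def2-TZVP and at ωB97M-V/def2-TZVP lie 0.6 kcal/mol apart; adding the median gives 7.2 kcal/mol and leaves 0.9 kcal/mol: outside the allowance; for this one step adding the median widens the miss. This step is itself among the 112 steps counted.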